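Start with what sits where in `COC(=O)[c:5]1c(=O)o[cH:9][cH:8][cH:7]1.C[C:2](C)=[CH2:6]>>COC(=O)[C@@:5]12C(=O)O[C@@H:9]([CH:8]=[CH:7]1)[CH2:6][C:2]2(C)C`. On the ring, C5 carries the ester group and is bonded to the lactone carbonyl carbon. C9 carries only a hydrogen and is bonded to the ring oxygen. C7 and C8 link C5 to C9. On the alkene, C2 carries two methyl groups and C6 is a bare methylene end.

As drawn, from left to right, this step is a Diels-Alder reaction of a 2-pyrone with an alkene.

Two bonds form, C5-C2 and C9-C6. C2-C6 drops to a single bond and C7-C8 rises to a double bond. The drawn product keeps the carbonyl carbon and the ring oxygen between C5 and C9, and both C5 and C2 end up with no hydrogen on them.

The forecaster reasoned that the lactone carbonyl and the ester group pull density out of the ring. It reasoned that the two methyl groups enrich the alkene, so the pair should be well matched. The forecaster judged that this match would lower the barrier, while the loss of delocalization in the ring would raise it. C9 should be the most electrophilic end of the ring, and C6 should be the most nucleophilic end of the alkene. That pairing should make C9-C6 form first. The forecaster expected C5-C2 to lag because it joins two fully substituted carbons. C2 would carry the developing positive character as a tertiary centre, so closing C5-C2 should be less urgent. The forecaster pictured C5-C2 closing only past the transition state, which would give a path in two stages. The transition state should be central, with one bond nearly made and the other barely started.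

Now to the path, walked from the reactant end. Unless something else is named, an energy here is an electronic energy at B3LYP-D3(BJ)/def2-SVP in the gas phase, and a barrier is counted from the complex of the two partners. Bond orders are Wiberg bond orders in the IAO basis.

The pairs to watch are C5 with C2 and C9 with C6: at 2% of the stretch of the path in which the bonds change the electronic energy at B3LYP-D3(BJ)/def2-SVP in the gas phase is 10.0 kcal/mol above the complex of the two partners, with C5-C2 at 2.91 Å (bond order 0.03), C9-C6 at 2.52 Å (0.08).

Where does the transition state lie? The transition state lies at 37% of the stretch of the path in which the bonds change. At the transition state, C9-C6 is further along than C5-C2. On where the saddle point stands in terms of bond change, the blind forecast that the transition state would be central does not hold: the two forming bonds have made 37% of their change in bond order at the transition state, on average: by that measure (under 40% early, over 60% late) it is early; where it lies on the way, in per cent of the stretch, is another measure.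

How high is the saddle point? Here the calculation finds a 24.4 kcal/mol barrier in electronic energy above the complex of the two partners at ωB97M-V/def2-TZVP//B3LYP-D3(BJ)/def2-SVP in the gas phase. Beside that figure stands a 21.5 kcal/mol barrier in electronic energy above the complex of the two partners at B3LYP-D3(BJ)/def2-SVP in the gas phase. The blind forecast of 25.0 kcal/mol for the barrier in electronic energy above the complex of the two partners at B3LYP-D3(BJ)/def2-SVP in the gas phase came out 3.5 kcal/mol too high.

Do the two new bonds change together or one after the other? The blind forecast that C9-C6 would change before C5-C2 along the path holds: along the path C9-C6 changes before C5-C2. Each bond has its own mark on the stretch. C9-C6 is half changed at 37% of the stretch of the path in which the bonds change, and C5-C2 is half changed at 61% of that stretch. As for the form of the whole path, the blind forecast that the path would run in two stages does not hold: the path runs in one stage.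

Look again at C5, C2, C9 and C6: at 97% of the stretch of the path in which the bonds change the electronic energy at B3LYP-D3(BJ)/def2-SVP in the gas phase is 5.9 kcal/mol below the complex of the two partners, with C5-C2 at 1.80 Å (bond order 0.80), C9-C6 at 1.54 Å (0.97). At 97% of that stretch the path is not yet at its end: the energy there lies 7.7 kcal/mol above the minimum at the product end of the path. The whole step comes out with a reaction energy in electronic energy between the minima at the two ends of the path at B3LYP-D3(BJ)/def2-SVP in the gas phase that comes to -13.6 kcal/mol. B3LYP-D3(BJ)/def2-SVP puts this step's reaction energy too high: on the same geometries ωB97M-V/def2-TZVP gives -21.7 kcal/mol.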